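At the transition state of this step, does the proton stand nearer the alcohol oxygen or the carboxylate oxygen? The reaction as drawn is `[C@@H]1([C@H]2[C@@]3(C)[C@@H]2CC3)[C@H](C1(C)C)C[C@@H]([OH:5])C(C)=O.c1c(cc[n+:7](c1)[C:9](C)=O)N(C)C.O=C(C(C)C)[O-:2]>>C1[C@@]2(C)[C@@H]([C@H]2C1)[C@H]1C(C)(C)[C@@H]1C[C@H](C(C)=O)[O:5][C:9](C)=O.O=C(C(C)C)[OH:2].c1c[n:7]ccc1N(C)C`. The change drawn is an acyl transfer from an acyl pyridinium ion to an alcohol, with a carboxylate taking the proton.

The substrate carries its hydroxyl group on a carbon that also bears an acetyl group and a methylene, and that methylene links to a three-membered ring with two methyl groups on one of its carbons. O5 is the hydroxyl oxygen and H5 its hydrogen. C9 is the carbonyl carbon of the acetyl group on N7. N7 is the positively charged ring nitrogen of a pyridinium ring with a dimethylamino group para to it. O2 is an oxygen of the isobutyrate, which has a formal negative charge. Between the two sides, O5-C9 forms and H5-O2 forms, while C9-N7 breaks and O5-H5 breaks.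

Bond orders are Wiberg values, from GFN2-xTB. Does H5 stand closer to O5 or to O2 at the saddle point, and how far has each of its bonds changed? How strongly is C9 bound to O5 and to N7 in that same structure?

At H5, the computed saddle point shows H5-O2 measuring 1.11 Å at the transition state and O5-H5 measuring 1.34 Å at the saddle. In terms of bonding, this hydrogen shows H5-O2 with a bond order of 0.56 and O5-H5 with a bond order of 0.28. Beside these stand O5-H5 measuring 1.00 Å at the start of the path and H5-O2 measuring 0.97 Å in the path's last minimum.

At the acetyl carbon, the computed structure has an O5-C9 distance of 2.05 Å at the saddle and C9-N7 measuring 1.51 Å in the transition structure. In terms of bonding, C9 shows O5-C9 with a bond order of 0.29 and C9-N7 with a bond order of 0.86. Beside these stand C9-N7 measuring 1.46 Å at the reactant end and O5-C9 measuring 1.37 Å at the path's end.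

What remains is the energy of the step. The origin of energies and geometries is a neural network potential, OrbMol v2. The potential approximates ωB97M-V/def2-TZVPD. Every electronic energy carries a correction from a small network taught on like steps at the potential's target DFT level. Gas-phase electronic energy is meant, measured from the path's first minimum; at the start of the path the molecules lie together as one complex. How high is the climb to this transition state? The calculation yields an activation barrier of 7.5 kcal/mol. And where do the products lie? The step comes out with a -12.6 kcal/mol reaction energy between the minima at either end, with the products still together as one complex. One conformer and arrangement of the partners was followed, and a lower one may exist. Zero-point energy is left out of the electronic energies, while a hydrogen moves in this step. At the end of this path the pyridine has left the carbon; a shallow tetrahedral adduct on the way is not ruled out at the reference level.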